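How high is the barrier when this ring loses sulfur dioxide, and what does its transition state look like?

Let us take that the way somebody with only a pencil would, beginning with a forecaster who tried it blind. The forecaster could see the structures, the bonds that change, the level, the medium and what was asked. It could see no number of the calculation. The step as drawn runs `O=[S@:1]1[O:9][CH2:6][CH:5]=[CH:2][C@H:7]1c1ccccn1>>O=[S:1]=[O:9].c1ccc(/[CH:7]=[CH:2]\[CH:5]=[CH2:6])nc1`.

As drawn, from left to right, this step is a retro-hetero-Diels-Alder loss of sulfur dioxide from a sultine to a diene.

The reactant is a six-membered ring of S1, O9, C6, C5, C2 and C7, with a pyridyl group on C7 and an oxygen outside the ring on S1. The bonds C7-S1 and C6-O9 break. C7-C2 and C5-C6 each rise to a double bond, C2-C5 drops to a single bond, and O9-S1 rises to a double bond.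

The forecaster reasoned that the carbon-sulfur bond was the longer and weaker of the two breaking bonds. It expected C7-S1 to be stretched much more than C6-O9 at the transition state. The forecaster judged that a sultine of this type would be fragile. The barrier should be kept down by the entropic gain of forming two fragments and by the conjugation of the new diene with the pyridyl ring. The forecaster also reasoned that the fragmentation would be exergonic in free energy, and that the transition state should therefore resemble the reactant. It concluded that the transition state would be early, with the ring still largely intact.

Now turn to the calculation, and begin with geometry. For the carbon-sulfur bond, the optimised structures have C7-S1 measuring 1.97 Å at the reactant end of the path and C7-S1 measuring 2.54 Å at the transition state.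

The forecast of 2.45 Å for C7-S1 came out 0.09 Å too short, which counts as a hit.

The carbon-oxygen bond comes next, with C6-O9 measuring 1.45 Å at the reactant end of the path and C6-O9 measuring 1.90 Å at the transition state.

The forecast of 1.95 Å for C6-O9 came out 0.05 Å too long, which counts as a hit.

That brings us to the height of the climb. Energies are given in free energy (harmonic, 1 M) at ωB97M-V/def2-TZVP//B3LYP-D3(BJ)/def2-SVP in the gas phase, unless something else is named, and a barrier is counted from the minimum at the reactant end of the path. For this step the computed path has a barrier in free energy (harmonic, 1 M) above the minimum at the reactant end of the path at ωB97M-V/def2-TZVP//B3LYP-D3(BJ)/def2-SVP in the gas phase that comes to 23.9 kcal/mol.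

The blind forecast of 18.0 kcal/mol for the barrier in free energy (harmonic, 1 M) above the minimum at the reactant end of the path at ωB97M-V/def2-TZVP//B3LYP-D3(BJ)/def2-SVP in the gas phase came out 5.9 kcal/mol too low.

Between its two ends the same path shows a reaction energy in free energy (harmonic, 1 M) between the minima at the two ends of the path at ωB97M-V/def2-TZVP//B3LYP-D3(BJ)/def2-SVP in the gas phase that comes to -1.2 kcal/mol.

What remains is the look of the transition state, which is exo, with the reacting atoms in a ring of six. For that we need the bonding. By bond order is meant the Wiberg bond order in the IAO basis, by charge the IAO charge, at B3LYP-D3(BJ)/def2-SVP. The two bonds on their way out show a C7-S1 bond order of 0.29 at the transition state and a C6-O9 bond order of 0.45. The carbon chain has a C7-C2 bond order of 1.36, a C5-C6 bond order of 1.33 and a C2-C5 bond order of 1.49. On the sulfur side there stands an O9-S1 bond order of 1.11.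

Look also at the charges in the leaving fragment, where the path has O9 with a charge of -0.55 e at the reactant end of the path and then O9 with a charge of -0.65 e at the transition state. Its other atom shows S1 with a charge of 1.21 e at the reactant end of the path and then S1 with a charge of 1.19 e at the transition state.

Now put each breaking bond on its way from reactant to product. C7-S1 has covered 63% of the way to its product bond order, and C6-O9 has covered 51% of the way to its product bond order. The two breaking bonds have made 57% of their change in bond order on average, and the calculation reports a synchronicity of 0.90 at the transition state. Along the path the bonds change in one stage.

The blind forecast that the transition state would be early does not hold: the transition state is central.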